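The bonds to be made and broken stand in the drawn reaction `C1CC[CH:8]=[C:6]([CH:5]=[CH2:7])C1.c1ccc([CH:4]=[S:2])cc1>>c1ccc([C@@H:4]2[C@H:8]3CCCC[C:6]3=[CH:5][CH2:7][S:2]2)cc1`. The step drawn here, read from left to right, is a hetero-Diels-Alder reaction of a diene with a thiocarbonyl compound. Two bonds form, C8-C4 and C7-S2. C8-C6, C5-C7 and C4-S2 each drop to a single bond, and C6-C5 rises to a double bond. On the left stand two separate molecules. The diene is a cyclohexene with a vinyl group on the ring carbon C6. C8, the other ring carbon of the double bond, carries one hydrogen, while C6 carries none. C5 and C7 are the vinyl carbons, and C7, at the terminus, bears two hydrogens. The thiocarbonyl compound is thiobenzaldehyde, in which C4 carries a phenyl group and one hydrogen and is doubly bonded to the sulfur atom S2. On the right stands one bicyclic molecule. Its new six-membered ring runs through S2, C4, C8, C6, C5 and C7, and it shares the C8-C6 bond with the six-membered carbocycle of the diene. S2 stands between two carbons, C4 and C7. C4 carries the phenyl group and one hydrogen, and C8 carries one hydrogen. Both C4 and C8 are stereocentres in the product, and the drawing fixes the configuration at each. Each reaction energy is taken between the separate, relaxed molecules of the two sides; the comparison is of electronic energies in the gas phase; one set of geometries, optimised at B3LYP-D3(BJ)/def2-SVP, serves both levels. At B3LYP/def2-SVP this step's reaction energy is -23.6 kcal/mol; at B3LYP-D3(BJ)/def2-SVP it is -36.0 kcal/mol; the shift is -12.4 kcal/mol. Over 160 counted steps of this class, shifts run from -14.2 kcal/mol to -7.9 kcal/mol in eight cases of ten, with a median of -11.5 kcal/mol; this step is among those counted and lies inside that span. Given a further step of the class, its reaction energy at B3LYP/def2-SVP less 11.5 kcal/mol stands for the one at B3LYP-D3(BJ)/def2-SVP; 3.6 kcal/mol is the margin, as far as that span reaches from the median; what the margin covers is the shift's spread among the counted steps, not the error of either level. On this step: -23.6 kcal/mol less 11.5 kcal/mol gives -35.1 kcal/mol; at B3LYP-D3(BJ)/def2-SVP the calculation gives -36.0 kcal/mol, 0.9 kcal/mol away, inside the margin; the rule aside, 12.4 kcal/mol separates the value at B3LYP/def2-SVP from the value at B3LYP-D3(BJ)/def2-SVP.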